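`CC[C:1]#[N+:5][N-:4]C.C1COC([C:7]#[N:2])O1>>CC[c:1]1[n:5][n:4](C)[c:7](C2OCCO2)[n:2]1`

`CC[C:1]#[N+:5][N-:4]C.CCC[C:7]#[N:2]>>CCC[c:7]1[n:4](C)[n:5][c:1](CC)[n:2]1`

Taken from left to right as drawn, each of the two reactions is a 1,3-dipolar cycloaddition of a nitrile imine to a cyano group.

The 1,3-dioxolan-2-yl member and the propyl member start from one and the same nitrile imine: an ethyl group on C1, a triple bond from C1 to N5, N5 joined to N4, and a methyl group on N4. N5 carries the formal plus charge and N4 the formal minus charge. Its partner on the left-hand side is in each case a compound with a cyano group, a triple bond between C7 and N2. On the right-hand side of each reaction stands a single molecule with a five-membered ring, running C1, N5, N4, C7, N2 and back to C1: three nitrogens, two carbons, no formal charges. Two bonds are new on that side, the same two in both members: C1-N2 forms and N4-C7 forms. C1-N5 and N2-C7 are triple bonds on the left-hand side and plain ring bonds on the right-hand side, with each pair still joined. The one group that is changed sits on C7, an atom whose bonds change, on both sides of the reaction. In the 1,3-dioxolan-2-yl member that group is a five-membered ring with two oxygens, attached to C7 through the carbon between those oxygens; in the propyl member it is a straight propyl chain.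

The four numbers rest on the structures optimised at B3LYP-D3(BJ)/def2-SVP; reaction energies are ranked with their signs, the more negative being the lower, and not ranked at 1.0 kcal/mol or less apart; for both members the reaction energy is taken between the separate, relaxed molecules of the two sides, right-hand side less left-hand side; the four reaction energies are electronic energies, computed for the gas phase.

The reaction energies at B3LYP-D3(BJ)/def2-SVP are -90.2 kcal/mol (the 1,3-dioxolan-2-yl member) and -83.6 kcal/mol (the propyl member); the two differ by 6.6 kcal/mol, with the 1,3-dioxolan-2-yl member the lower.

At ωB97M-V/def2-TZVP the 1,3-dioxolan-2-yl member shows a reaction energy of -91.6 kcal/mol, the propyl member one of -86.1 kcal/mol: the 1,3-dioxolan-2-yl member is lower in reaction energy by 5.5 kcal/mol.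

The difference, the propyl member's reaction energy less the 1,3-dioxolan-2-yl member's, is itself a reaction energy: that of a formal exchange, the propyl member's reaction run forwards and the 1,3-dioxolan-2-yl member's run backwards.

The 1,3-dioxolan-2-yl member's reaction energy shifts by -1.4 kcal/mol between B3LYP-D3(BJ)/def2-SVP and ωB97M-V/def2-TZVP; the propyl member's shifts by -2.5 kcal/mol; the difference reads +6.6 kcal/mol at B3LYP-D3(BJ)/def2-SVP and +5.5 kcal/mol at ωB97M-V/def2-TZVP and so changes by 1.1 kcal/mol.

For 30 counted pairs from 34 reactions of the class, a reaction energy shifts by 2.0 kcal/mol in the median, a difference by 0.6 kcal/mol (sizes only); eight in ten differences change by 1.1 kcal/mol at most; ranking is possible at B3LYP-D3(BJ)/def2-SVP for 20 pairs: at ωB97M-V/def2-TZVP the ranking comes out the same in 20, opposite in none, too close to call in none; this pair was itself counted for the class.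

For a pair of the class that was not counted, carry the difference at B3LYP-D3(BJ)/def2-SVP over unchanged; eight times out of ten the difference at ωB97M-V/def2-TZVP lies within 1.1 kcal/mol of that; in 20 of the 20 ranked pairs the lower member stays the same; single reaction energies are shifted at least twice as much, 2.0 kcal/mol against 0.6 kcal/mol in the median; the 1.1 kcal/mol reflects how the differences scatter, not how accurate either level is.

In this pair the difference changes by 1.1 kcal/mol, within the rule's 1.1 kcal/mol; at B3LYP-D3(BJ)/def2-SVP as at ωB97M-V/def2-TZVP, the lower reaction energy belongs to the 1,3-dioxolan-2-yl member.

How often such an estimate holds was counted on some computed cases of the class; for further cases it may hold less often.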